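Which number is really the barrier of this step, when one saddle point can be quoted in several ways?

Let us start from what is drawn: `O=C1CC[N+:1](=[CH2:9])[N-:5]1.CO[CH:4]=[CH2:7]>>CO[C@H:4]1[CH2:9][N:1]2CCC(=O)[N:5]2[CH2:7]1`. N5 bears the negative charge and is bonded to the carbonyl carbon of the ring. N1 bears the positive charge and holds the methylene carbon C9 by a double bond. In the alkene, C4 carries the methoxy group and C7 is the terminal methylene.

The step drawn here, read from left to right, is a 1,3-dipolar cycloaddition of an azomethine imine to an alkene.

Two bonds form, C9-C4 and N5-C7. C9-N1 drops to a single bond, and C4-C7 drops to a single bond.

The forecaster reasoned that this dipole would be reactive and that an alkene with a methoxy group would pair well with it. It expected a barrier set by that pairing and by the quenching of the dipole's charges during bond formation. The forecaster expected a strongly exothermic reaction because two pi bonds would be traded for two sigma bonds and the charge separation of the dipole would vanish. It expected the loss of the dipole's delocalization and the new bicyclic skeleton to temper that.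

Now to the numbers. For all that comes next, energies are given in electronic energy at ωB97M-V/def2-TZVP//B3LYP-D3(BJ)/def2-SVP in the gas phase and a barrier is counted from the separated molecules, unless something else is named. The calculation gives a barrier of 15.4 kcal/mol above the separated molecules, in electronic energy at ωB97M-V/def2-TZVP//B3LYP-D3(BJ)/def2-SVP in the gas phase. The blind forecast of 13.0 kcal/mol for the barrier in electronic energy above the separated molecules at ωB97M-V/def2-TZVP//B3LYP-D3(BJ)/def2-SVP in the gas phase lies 2.4 kcal/mol under the calculated value.

Now we walk through the kinds of energy. Adding the zero-point energy brings us to a barrier of 16.4 kcal/mol above the separated molecules, in electronic energy with zero-point energy at ωB97M-V/def2-TZVP//B3LYP-D3(BJ)/def2-SVP in the gas phase. Next comes a barrier of 15.8 kcal/mol above the separated molecules, in enthalpy at ωB97M-V/def2-TZVP//B3LYP-D3(BJ)/def2-SVP in the gas phase. The step to free energy yields a barrier of 29.4 kcal/mol above the separated molecules, in free energy (harmonic, 1 atm) at ωB97M-V/def2-TZVP//B3LYP-D3(BJ)/def2-SVP in the gas phase. Treating the low modes after Grimme yields a barrier of 29.5 kcal/mol above the separated molecules, in free energy (low modes after Grimme, 1 atm) at ωB97M-V/def2-TZVP//B3LYP-D3(BJ)/def2-SVP in the gas phase.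

A standard state is the reference pressure or concentration at which each molecule is counted in a free energy, and for a dissolved molecule it is a fixed molar concentration. With that change of reference, the harmonic treatment comes to a barrier of 27.5 kcal/mol above the separated molecules, in free energy (harmonic, 1 M) at ωB97M-V/def2-TZVP//B3LYP-D3(BJ)/def2-SVP in the gas phase. The Grimme treatment comes to a barrier of 27.6 kcal/mol above the separated molecules, in free energy (low modes after Grimme, 1 M) at ωB97M-V/def2-TZVP//B3LYP-D3(BJ)/def2-SVP in the gas phase.

Then there is the starting point of the count. The calculation finds a barrier of 21.9 kcal/mol above the complex of the two partners, in electronic energy at ωB97M-V/def2-TZVP//B3LYP-D3(BJ)/def2-SVP in the gas phase. The same zero carries a barrier of 23.6 kcal/mol above the complex of the two partners, in free energy (low modes after Grimme, 1 atm) at ωB97M-V/def2-TZVP//B3LYP-D3(BJ)/def2-SVP in the gas phase. Counted from the complex of the two partners the barrier in electronic energy at B3LYP-D3(BJ)/def2-SVP in the gas phase is 8.3 kcal/mol higher than counted from the separated molecules. One caution: in a basis of this size each partner borrows the other's basis functions once the two are close, which lowers the complex and the transition state by a few kcal/mol against the separated molecules (basis-set superposition).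

Last, we look at where the step leads. The path has a reaction energy of -35.2 kcal/mol between the minima at the two ends of the path, in electronic energy at ωB97M-V/def2-TZVP//B3LYP-D3(BJ)/def2-SVP in the gas phase. It also has a reaction energy of -30.7 kcal/mol between the minima at the two ends of the path, in electronic energy at B3LYP-D3(BJ)/def2-SVP in the gas phase. The step has a reaction energy of -41.8 kcal/mol between the separate, relaxed molecules of the two sides, in electronic energy at ωB97M-V/def2-TZVP//B3LYP-D3(BJ)/def2-SVP in the gas phase. The blind forecast of -33.0 kcal/mol for the reaction energy in electronic energy between the separate, relaxed molecules of the two sides at ωB97M-V/def2-TZVP//B3LYP-D3(BJ)/def2-SVP in the gas phase lies 8.8 kcal/mol over the calculated value.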